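In `C[NH:2][CH3:5].C/[N:8]=[CH:4]/C>>C[N:8]([C@H:4](C)[NH:2]C)[CH3:5]`, the bonds C4-N2 and N8-C5 form and C5-N2 breaks. The bonds that change in this step: two carbon-nitrogen bonds form, a carbon-nitrogen bond breaks and a carbon-nitrogen double bond becomes a single bond; the members of its class, steps that start from two molecules, drawn from a public data set and recomputed here, share this pattern. The sorting looks at the changing bonds and at which of them share an atom, at nothing beyond in the molecules; the members hold up to 10 non-hydrogen atoms. The amine `C[NH:2][CH3:5]` is dimethylamine: its secondary nitrogen N2 carries one hydrogen, the methyl carbon C5 and another, unlabelled methyl group. The partner `C/[N:8]=[CH:4]/C` is an imine, with a double bond joining C4 to N8. C4 carries one hydrogen and a methyl group; N8 carries a methyl group of its own, drawn trans to the methyl group on C4 across the double bond. Both reactants are neutral as drawn, and the product is a single neutral molecule holding every atom of both. C4-N8 drops to a single bond. At the saddle point, C4, N2, C5 and N8 are the four atoms of a ring. In the product `C[N:8]([C@H:4](C)[NH:2]C)[CH3:5]`, C4 is a stereocentre bearing a hydrogen, a methyl group, N2 and N8; N8 is a tertiary amine nitrogen with two methyl groups, C5 among them; and N2 bears C4, a methyl group and a hydrogen. B3LYP-D3(BJ)/def2-SVP, gas phase, for energies, geometries and harmonic frequencies alike; in this class two molecules meet at the saddle point, and both barriers count from the separated molecules. No vibration is ever at rest; what all of them keep at absolute zero is the zero-point energy, and its change enters the barrier. In electronic energy the barrier is 68.4 kcal/mol, with zero-point energy 68.6 kcal/mol: this step's correction comes to +0.2 kcal/mol. 102 of this class's steps give a median correction of +1.2 kcal/mol; their middle four fifths span +0.1 kcal/mol to +1.9 kcal/mol; the step told here lies inside that range. The rule to carry over: electronic barrier plus 1.2 kcal/mol gives the barrier with zero-point energy, within 1.1 kcal/mol for at least four in five counted steps. Here: 69.6 kcal/mol by the sum, 68.6 kcal/mol by the calculation: 1.0 kcal/mol apart, inside the margin.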